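`COC(=O)C[C:1](C)=[CH2:4].C[C:2](=[O:6])[O:10][OH:5]>>COC(=O)C[C@@:1]1(C)[CH2:4][O:5]1.C[C:2]([OH:6])=[O:10]`

`C[C:1](c1c(F)c(F)c(F)c(F)c1F)=[CH2:4].C[C:2](=[O:6])[O:10][OH:5]>>C[C@:1]1(c2c(F)c(F)c(F)c(F)c2F)[CH2:4][O:5]1.C[C:2]([OH:6])=[O:10]`

One class holds both reactions shown: taken from left to right as drawn, either one is an epoxidation of an alkene by a peracid (the Prilezhaev reaction).

One group differs between the two reactions: the group on C1. In the (methoxycarbonyl)methyl member that group is a methylene carbon bearing a methyl ester. In the pentafluorophenyl member it is a benzene ring bearing five fluorines, bonded to C1 through a ring carbon.

On the left of each reaction stand the alkene, with its double bond between C1 and C4, and peracetic acid, in which O5 carries H5 and is bonded to O10, O10 is bonded to C2, and O6 is double-bonded to C2. On the right stand the epoxide and acetic acid. The epoxide is a three-membered ring of two carbons and one oxygen.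

Three bonds are new on the right in both reactions: C4-O5, C1-O5 and H5-O6. Two are gone: O5-H5 and O5-O10. C4-C1 drops to a single bond, O10-C2 rises to a double bond, and C2-O6 drops to a single bond.

On the left the changed group stands on C1, a carbon of the double bond. On the right it stands on C1 as a ring carbon bonded to O5. On both sides it is attached directly to an atom whose bonds change, and the ester carbon and the fluorines stand further off.

The four numbers rest on the structures optimised at B3LYP-D3(BJ)/def2-SVP, on which the harmonic frequencies are computed at the same level; the four reaction energies are computed at B3LYP-D3(BJ)/def2-SVP for the gas phase; lower means further towards the negative; at 1.0 kcal/mol or less apart, two reaction energies are too close to call; both reaction energies are defined alike: the difference between the separate, relaxed molecules of the two sides, with the left-hand side subtracted; the zero-point-corrected energy of a molecule is its electronic energy together with what its harmonic vibrations hold at absolute zero. In electronic energy, -49.7 kcal/mol is computed as the reaction energy of the (methoxycarbonyl)methyl member, -47.7 kcal/mol as that of the pentafluorophenyl member, so that the (methoxycarbonyl)methyl member lies 2.0 kcal/mol lower. Taken in the zero-point-corrected energy, the reaction energy is -48.7 kcal/mol in the (methoxycarbonyl)methyl member's case and -46.5 kcal/mol in the pentafluorophenyl member's; the (methoxycarbonyl)methyl member's reaction energy is the lower of the two, by 2.2 kcal/mol. The difference, the pentafluorophenyl member's reaction energy less the (methoxycarbonyl)methyl member's, is what a formal exchange would cost or give: the pentafluorophenyl member's reaction forwards together with the (methoxycarbonyl)methyl member's backwards. The (methoxycarbonyl)methyl member's reaction energy shifts by +1.0 kcal/mol between electronic energy and the zero-point-corrected energy; the pentafluorophenyl member's shifts by +1.2 kcal/mol; that takes the difference from +2.0 kcal/mol to +2.2 kcal/mol: a change of 0.2 kcal/mol. From 412 reactions of this class 570 pairs were formed and counted: a pair's difference changes by a median of 0.1 kcal/mol, against 1.5 kcal/mol for a reaction energy alone, both as sizes; in eight pairs out of ten the change is 0.2 kcal/mol or less; a lower member is named in electronic energy in 314 pairs; in the zero-point-corrected energy that member stays lower in 288, gives way in none, and the call is too close in 26; that count includes this pair. If a further pair from the class is to be judged, no correction is applied: the difference in electronic energy is taken over in the zero-point-corrected energy, and eight times out of ten that misses by 0.2 kcal/mol or less; in 288 of the 314 ranked pairs the lower member stays the same; for a single reaction energy the median shift is 1.5 kcal/mol, two times the difference's 0.1 kcal/mol or more; the accuracy of the harmonic treatment is not what these counts test. Held against that rule, this pair's difference changes by 0.2 kcal/mol, within the rule's 0.2 kcal/mol; and the (methoxycarbonyl)methyl member keeps the lower reaction energy from electronic energy to the zero-point-corrected energy.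

How often such an estimate holds was counted on some computed cases of the class; for further cases it may hold less often.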